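Ring first: at the saddle point of this step the reacting atoms form a ring of six, and the step as drawn is `Br/[CH:7]=[CH:6]/[CH:9]=[CH2:4].O=[N+]([O-])[C:3]#[C:1]C(F)(F)F>>O=[N+]([O-])[C:3]1=[C:1](C(F)(F)F)[C@H:7](Br)[CH:6]=[CH:9][CH2:4]1`. The step drawn here, read from left to right, is a Diels-Alder reaction with an alkyne as the dienophile. Going round that ring: C4, C9, C6 and C7 are the four-carbon chain, with bromine on C7, while C1 and C3 are the alkyne carbons, with the trifluoromethyl group on C1 and the nitro group on C3. Two bonds form, C4-C3 and C7-C1. C9-C6 rises to a double bond, C4-C9 and C6-C7 each drop to a single bond, and C3-C1 goes from triple to double as drawn.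

The saddle point and the minima on both sides were optimised at B3LYP-D3(BJ)/def2-SVP; every other level here is a single point on those structures. Open questions for my notes: how high is the barrier at the geometry's own level, what does each other level give for this same saddle point, and what reaction energy stands beside each barrier?

Unless something else is named, an energy here is an electronic energy at B3LYP-D3(BJ)/def2-SVP in the gas phase and a barrier is counted from the separated molecules. For the optimised saddle point, the calculation has a barrier that comes to 5.7 kcal/mol in electronic energy above the separated molecules at B3LYP-D3(BJ)/def2-SVP in the gas phase. The first single point carries a barrier that comes to 14.8 kcal/mol in electronic energy above the separated molecules at B3LYP/6-31G(d)//B3LYP-D3(BJ)/def2-SVP in the gas phase. A different functional with a different basis set carries a barrier that comes to 10.5 kcal/mol in electronic energy above the separated molecules at ωB97X-D/def2-SVP//B3LYP-D3(BJ)/def2-SVP in the gas phase. Same functional, other basis set: this saddle point now has a barrier that comes to 13.6 kcal/mol in electronic energy above the separated molecules at ωB97X-D/def2-TZVP//B3LYP-D3(BJ)/def2-SVP in the gas phase. Same basis set, another functional: here I note a barrier that comes to 11.6 kcal/mol in electronic energy above the separated molecules at ωB97M-V/def2-TZVP//B3LYP-D3(BJ)/def2-SVP in the gas phase.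

Now the other end of the path, the product against the separated reactants. For the optimised minima I note a -86.6 kcal/mol reaction energy in electronic energy between the separate, relaxed molecules of the two sides at B3LYP-D3(BJ)/def2-SVP in the gas phase. The first single point on them comes with a -76.1 kcal/mol reaction energy in electronic energy between the separate, relaxed molecules of the two sides at B3LYP/6-31G(d)//B3LYP-D3(BJ)/def2-SVP in the gas phase. Next in my list stands a -90.9 kcal/mol reaction energy in electronic energy between the separate, relaxed molecules of the two sides at ωB97X-D/def2-SVP//B3LYP-D3(BJ)/def2-SVP in the gas phase. With the other basis set, this step has a -81.7 kcal/mol reaction energy in electronic energy between the separate, relaxed molecules of the two sides at ωB97X-D/def2-TZVP//B3LYP-D3(BJ)/def2-SVP in the gas phase. The remaining entry is a -84.7 kcal/mol reaction energy in electronic energy between the separate, relaxed molecules of the two sides at ωB97M-V/def2-TZVP//B3LYP-D3(BJ)/def2-SVP in the gas phase.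

Back to the saddle point, for the shifts against the geometry's own level, with the levels in the same order as above. Starting the list, in electronic energy in the gas phase, the change from B3LYP-D3(BJ)/def2-SVP to B3LYP/6-31G(d)//B3LYP-D3(BJ)/def2-SVP raises the barrier, counted from the separated molecules, by 9.1 kcal/mol. Next, in electronic energy in the gas phase, the change from B3LYP-D3(BJ)/def2-SVP to ωB97X-D/def2-SVP//B3LYP-D3(BJ)/def2-SVP raises the barrier, counted from the separated molecules, by 4.8 kcal/mol. Then comes the other basis set: in electronic energy in the gas phase, the change from B3LYP-D3(BJ)/def2-SVP to ωB97X-D/def2-TZVP//B3LYP-D3(BJ)/def2-SVP raises the barrier, counted from the separated molecules, by 7.9 kcal/mol. To close the list, in electronic energy in the gas phase, the change from B3LYP-D3(BJ)/def2-SVP to ωB97M-V/def2-TZVP//B3LYP-D3(BJ)/def2-SVP raises the barrier, counted from the separated molecules, by 5.9 kcal/mol.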